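`C/[N+:2]([CH2-:1])=[CH:9]\[C:3](C)=O.N#CC[CH:8]=[CH2:7]`

In the ylide, C9 carries the acetyl group through C3 and is bonded to N2, which also bears a methyl group and the methylene end C1. N2 has the formal plus, C1 the formal minus. In the other partner C7 is a terminal methylene end, and C8 carries the cyanomethyl group. As drawn: `C/[N+:2]([CH2-:1])=[CH:9]\[C:3](C)=O.N#CC[CH:8]=[CH2:7]>>C[N:2]1[CH2:1][CH2:7][C@H:8](CC#N)[C@@H:9]1[C:3](C)=O`. As drawn, from left to right, this step is a 1,3-dipolar cycloaddition of an azomethine ylide to an alkene. C1-C7 and C9-C8 form, and C8-C7 and N2-C9 drop to single bonds. The product holds a five-membered ring.

The forecaster reasoned that the acetyl group on C9 would stabilise the dipole. It thought the cyano group was insulated from the double bond by a saturated carbon. The forecaster inferred that the pairing would lack strong matching, and it expected a barrier above that of conjugated acceptors. The reactive ylide and the open C7 end should keep that barrier down, and a complex below the separated molecules should lower the count from them. Two new carbon-carbon sigma bonds should replace a pi bond and the ylide's delocalisation, and the forecaster expected a strongly exothermic step. The forecaster thought the lost delocalisation and the unactivated alkene would temper this somewhat.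

Convention for everything below: barriers are counted from the separated molecules; unless something else is named they are given in electronic energy, in the gas phase, at ωB97M-V/def2-TZVP//B3LYP-D3(BJ)/def2-SVP. The transition state computed for this step is the endo one; the exo one lies lower in energy. The bare climb comes to a 3.1 kcal/mol barrier in electronic energy above the separated molecules at ωB97M-V/def2-TZVP//B3LYP-D3(BJ)/def2-SVP in the gas phase. The blind forecast of 9.0 kcal/mol for the barrier in electronic energy above the separated molecules at ωB97M-V/def2-TZVP//B3LYP-D3(BJ)/def2-SVP in the gas phase lies 5.9 kcal/mol over the calculated value.

Now the thermal terms, one kind at a time. With zero-point energy the calculation has a 4.8 kcal/mol barrier in electronic energy with zero-point energy above the separated molecules at ωB97M-V/def2-TZVP//B3LYP-D3(BJ)/def2-SVP in the gas phase. Next stop is a 4.2 kcal/mol barrier in enthalpy above the separated molecules at ωB97M-V/def2-TZVP//B3LYP-D3(BJ)/def2-SVP in the gas phase. Then comes a 17.6 kcal/mol barrier in free energy (harmonic, 1 atm) above the separated molecules at ωB97M-V/def2-TZVP//B3LYP-D3(BJ)/def2-SVP in the gas phase. The low-mode treatment gives an 18.4 kcal/mol barrier in free energy (low modes after Grimme, 1 atm) above the separated molecules at ωB97M-V/def2-TZVP//B3LYP-D3(BJ)/def2-SVP in the gas phase. A standard state names the reference concentration of a species, and for dissolved species that reference is unit molarity. On that footing the harmonic treatment gives a 15.8 kcal/mol barrier in free energy (harmonic, 1 M) above the separated molecules at ωB97M-V/def2-TZVP//B3LYP-D3(BJ)/def2-SVP in the gas phase. Its low-mode counterpart is a 16.5 kcal/mol barrier in free energy (low modes after Grimme, 1 M) above the separated molecules at ωB97M-V/def2-TZVP//B3LYP-D3(BJ)/def2-SVP in the gas phase.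

Up to here everything counts from the separated molecules. A second starting point gives an 11.4 kcal/mol barrier in electronic energy above the complex of the two partners at ωB97M-V/def2-TZVP//B3LYP-D3(BJ)/def2-SVP in the gas phase. At the same zero the free energy shows a 13.3 kcal/mol barrier in free energy (harmonic, 1 M) above the complex of the two partners at ωB97M-V/def2-TZVP//B3LYP-D3(BJ)/def2-SVP in the gas phase. Counted from the complex of the two partners the barrier in electronic energy at B3LYP-D3(BJ)/def2-SVP in the gas phase is 10.9 kcal/mol higher than counted from the separated molecules. Keep basis-set superposition in mind: with a double-zeta basis, partners that sit close use each other's basis functions, so the complex and the saddle point both come out a few kcal/mol too low relative to the separated molecules.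

Last, where the step leads. The separated sides show a -61.1 kcal/mol reaction energy in electronic energy between the separate, relaxed molecules of the two sides at ωB97M-V/def2-TZVP//B3LYP-D3(BJ)/def2-SVP in the gas phase. The path itself shows a -46.4 kcal/mol reaction energy in electronic energy between the minima at the two ends of the path at ωB97M-V/def2-TZVP//B3LYP-D3(BJ)/def2-SVP in the gas phase. Next comes a -37.4 kcal/mol reaction energy in electronic energy between the minima at the two ends of the path at B3LYP-D3(BJ)/def2-SVP in the gas phase. The blind forecast of -42.0 kcal/mol for the reaction energy in electronic energy between the separate, relaxed molecules of the two sides at ωB97M-V/def2-TZVP//B3LYP-D3(BJ)/def2-SVP in the gas phase lies 19.1 kcal/mol over the calculated value.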